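`C[C@@H]1[C@@H](CO)[C@H:5]2[C:8](=O)[O:2][C@@H:9]1[CH:3]=[CH:4]2>>O=[C:8]=[O:2].C[C@@H]1[C@@H](CO)[CH:5]=[CH:4][CH:3]=[CH:9]1`

`CC[C@H]1[C@H](C)[C@@H:9]2[CH:3]=[CH:4][C@H:5]1[C:8](=O)[O:2]2>>O=[C:8]=[O:2].CC[C@H]1[C@H](C)[CH:9]=[CH:3][CH:4]=[CH:5]1`

Read from left to right, both reactions drawn here are of one class: each is a retro-Diels-Alder loss of carbon dioxide from the bicyclic adduct of a 2-pyrone and an alkene.

The hydroxymethyl member carries a hydroxymethyl group where the ethyl member carries an ethyl group, and this is the one group that is changed. Each reactant is a bridged bicycle in which three bridges join the bridgehead carbons C5 and C9. One bridge runs through the carbonyl carbon C8, bonded to C5, and the ring oxygen O2, bonded to C9. The second bridge is the alkene of C4 and C3, with C4 bonded to C5 and C3 bonded to C9. The third bridge consists of two unlabelled saturated carbons: the one bonded to C9 bears a methyl group in both members, and the one bonded to C5 bears the changed group. That group therefore sits next to C5, an atom that loses a bond, on a carbon that neither gains nor loses one. In both members, C5-C8 and C9-O2 break, and no new bond forms. C5-C4 and C3-C9 each rise to a double bond, C4-C3 drops to a single bond, and O2-C8 rises to a double bond. Carbon dioxide departs. The other product is a six-membered carbocycle with two conjugated double bonds, and its two neighbouring saturated carbons keep their substituents.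

The barriers are given in electronic energy, in the gas phase; either member's barrier starts from the reactant at its lowest located minimum; no structure is optimised anew for either level: the geometries are those of B3LYP-D3(BJ)/def2-SVP; at 1.0 kcal/mol or less a gap counts as too close to call. The barriers at B3LYP/def2-SVP are 31.5 kcal/mol for the hydroxymethyl member and 32.7 kcal/mol for the ethyl member; between the two lies a gap of 1.2 kcal/mol, the hydroxymethyl member being the lower. The hydroxymethyl member comes to a barrier of 31.1 kcal/mol at B3LYP-D3(BJ)/def2-SVP, the ethyl member to one of 32.2 kcal/mol, a gap of 1.1 kcal/mol with the hydroxymethyl member as the lower. Set against B3LYP/def2-SVP, B3LYP-D3(BJ)/def2-SVP moves the hydroxymethyl member's barrier by -0.4 kcal/mol and the ethyl member's by -0.5 kcal/mol; with its sign, as the ethyl member's barrier less the hydroxymethyl member's, the gap reads +1.2 kcal/mol and then +1.1 kcal/mol: a move of 0.1 kcal/mol. Across 115 counted pairs of 117 reactions in this class, the same change of level moves a barrier by 0.3 kcal/mol in the median and a pair's gap by 0.2 kcal/mol, sizes without sign; eight of ten gaps move by 0.3 kcal/mol or less; where the gap is called at B3LYP/def2-SVP, in 28 pairs, the order holds at B3LYP-D3(BJ)/def2-SVP in 23, turns in none and is too close to call in 5; the class's count takes in this pair too. With a further pair of the class in view, the estimate of the gap at B3LYP-D3(BJ)/def2-SVP is the gap at B3LYP/def2-SVP, to within 0.3 kcal/mol in eight cases of ten; a single barrier moves further, though by less than twice as much: 0.3 kcal/mol in the median against 0.2 kcal/mol; these numbers leave aside how near either level comes to the truth. The gap of this pair moves by 0.1 kcal/mol, which lies within the 0.3 kcal/mol that covers eight cases of ten; and the order stands: the lower barrier is the hydroxymethyl member's at B3LYP/def2-SVP and at B3LYP-D3(BJ)/def2-SVP.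

How often such an estimate holds was counted on some computed cases of the class; for further cases it may hold less often.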